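`[Pd+:5]([c:2]1c(ocn1)-c1c2ccccc2n(c1)C(=O)COC)(<-[OH:4][B-:6]([c:1]1cccs1)(O)O)<-[P:3](C1CCCCC1)(C1CCCCC1)C1CCCCC1`

Both sides of the step keep the same frame: palladium Pd5, the phosphorus P3 with its rings, and the oxazole ring bonded to Pd5 through C2, with an indole on the adjacent ring carbon and a methoxyacetyl group on the indole nitrogen. Let us put the whole change on the board: `[Pd+:5]([c:2]1c(ocn1)-c1c2ccccc2n(c1)C(=O)COC)(<-[OH:4][B-:6]([c:1]1cccs1)(O)O)<-[P:3](C1CCCCC1)(C1CCCCC1)C1CCCCC1>>[Pd:5]([c:1]1sccc1)([c:2]1c(-c2c3c(n(C(COC)=O)c2)cccc3)ocn1)(<-[OH:4][B:6](O)O)<-[P:3](C1CCCCC1)(C1CCCCC1)C1CCCCC1`. What happens here is a transmetalation from boron to palladium. Reading the left side, we find Pd5 holding C2, P3 and the hydroxyl oxygen O4, and we see O4 also bonded to B6. B6 carries a pair of hydroxyl groups and the thiophene ring through C1, the ring carbon next to sulfur. The drawing puts a negative charge on B6 and a positive one on Pd5, and on the other side both charges are gone. The thiophene is the group that moves. A neural network potential named OrbMol v2 produced energies and geometries. P3 belongs to tricyclohexylphosphine. Pd5-C1 forms and C1-B6 breaks.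

Now we ask what the drawing leaves open, point by point. Where does C1 sit relative to the metal before the transfer begins? C1 already touches Pd5 at the start, though the drawing shows no bond between the two. At the top Pd5-C1 stands at 2.14 Å; it is 2.35 Å at the outset and 2.04 Å at the finish. How far has boron let go of the thiophene by the top? At the outset C1-B6 is 1.65 Å, at the top 2.02 Å. Does O4 keep hold of both its partners along the way? B6-O4 is 1.54 Å at the outset, 1.47 Å at the top and 1.41 Å at the finish. Pd5-O4 is 2.13 Å at the outset and 2.16 Å at the top. How do the groups stand round the metal? At the top the four atoms on Pd5 pair off, C1 across from P3 and O4 across from C2. The angle P3-Pd5-C1 is 176° at the top and 169° at the finish. The potential stands in for ωB97M-V in def2-TZVPD. What happens to the bonds that stay, from Pd5 to P3 and to C2? At the top Pd5-P3 reads 2.32 Å; it is 2.28 Å at the outset and 2.38 Å at the finish. At the top Pd5-C2 comes to 1.97 Å; it is 1.96 Å at the outset and 1.96 Å at the finish.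

What does the passage cost us, and where does it end up? The measure is gas-phase electronic energy, from the first minimum, unless noted. On the board we write a barrier of 10.0 kcal/mol in electronic energy and a free energy barrier of 8.9 kcal/mol at 298 K (low modes treated after Grimme). One starting conformer lies behind the barrier. Counted from the start, the final form is 3.9 kcal/mol lower in electronic energy. The free energy of the step at 298 K comes to -4.5 kcal/mol. Beside these we also write a return barrier of 13.9 kcal/mol in electronic energy. No further arrangement of the groups round palladium was computed.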